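Let us start with what the drawing shows. The diene `[CH2:3]=[CH:8][C:6](=[CH2:5])Cl` carries a chlorine on the inner carbon C6, flanked by the methylene end C5 on one side and by C8 on the other, with C3 as the other methylene end. The partner `[CH2:1]=[CH:9]C=O` has an aldehyde group on C9, and C1 is its free methylene end. Two bonds form, C3-C1 and C5-C9, and the product `O=C[C@@H:9]1[CH2:1][CH2:3][CH:8]=[C:6](Cl)[CH2:5]1` is a cyclohexene in which chlorine stays on C6. At the transition state the reacting atoms form a ring of six atoms, exo, with the aldehyde's carbonyl group s-cis to the reacting C1-C9 double bond.

How high would we put the climb from the structures alone? The forecaster reasoned that the aldehyde group, conjugated with the alkene, should ease the approach relative to an unsubstituted diene and alkene. It reasoned that the exo and s-cis arrangement should cost a small extra amount. For the reaction energy the forecaster argued that trading two pi bonds for two sigma bonds should release a lot of energy, and that the lost conjugation of the aldehyde with the alkene should trim it.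

Now we need a convention: what follows is electronic energy at ωB97M-V/def2-TZVP on geometries from B3LYP-D3(BJ)/def2-SVP in the gas phase wherever nothing else is named, with each barrier counted from the separated molecules. With that, the calculation finds a barrier in electronic energy above the separated molecules at ωB97M-V/def2-TZVP//B3LYP-D3(BJ)/def2-SVP in the gas phase that comes to 17.9 kcal/mol. On the height of the saddle point, the blind forecast of 19.0 kcal/mol for the barrier in electronic energy above the separated molecules at ωB97M-V/def2-TZVP//B3LYP-D3(BJ)/def2-SVP in the gas phase lies 1.1 kcal/mol over the calculated value and counts as a hit. The product side comes out with a -46.6 kcal/mol reaction energy in electronic energy between the separate, relaxed molecules of the two sides at ωB97M-V/def2-TZVP//B3LYP-D3(BJ)/def2-SVP in the gas phase. The blind forecast of -39.0 kcal/mol for the reaction energy in electronic energy between the separate, relaxed molecules of the two sides at ωB97M-V/def2-TZVP//B3LYP-D3(BJ)/def2-SVP in the gas phase lies 7.6 kcal/mol over the calculated value.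

Next we walk through the kinds of energy. Zero-point energy is the vibrational energy that a molecule keeps even in its lowest vibrational state. Adding it, we get a barrier in electronic energy with zero-point energy above the separated molecules at ωB97M-V/def2-TZVP//B3LYP-D3(BJ)/def2-SVP in the gas phase that comes to 19.9 kcal/mol. The enthalpy version is a barrier in enthalpy above the separated molecules at ωB97M-V/def2-TZVP//B3LYP-D3(BJ)/def2-SVP in the gas phase that comes to 19.0 kcal/mol. In free energy we write down a barrier in free energy (harmonic, 1 atm) above the separated molecules at ωB97M-V/def2-TZVP//B3LYP-D3(BJ)/def2-SVP in the gas phase that comes to 32.5 kcal/mol. Treating the low modes differently, we have a barrier in free energy (low modes after Grimme, 1 atm) above the separated molecules at ωB97M-V/def2-TZVP//B3LYP-D3(BJ)/def2-SVP in the gas phase that comes to 33.0 kcal/mol. Changing the standard state leaves us with a barrier in free energy (low modes after Grimme, 1 M) above the separated molecules at ωB97M-V/def2-TZVP//B3LYP-D3(BJ)/def2-SVP in the gas phase that comes to 31.1 kcal/mol.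

Finally, from where do we count? Starting at the complex, the computed result is a barrier in electronic energy above the complex of the two partners at ωB97M-V/def2-TZVP//B3LYP-D3(BJ)/def2-SVP in the gas phase that comes to 18.6 kcal/mol.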